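`CC(C)(c1ccc(F)cc1)[S@H+:1][SiH2-:6]>>CC(C)(c1ccc(F)cc1)[S:1][SiH3:6]`

`CC(C)CC(C)(C)[S@H+:1][SiH2-:6]>>CC(C)CC(C)(C)[S:1][SiH3:6]`

The pair shown is made of two reactions of a single class: each time, from left to right as drawn, a shift of a hydrogen from sulfur to silicon in the Lewis adduct of a silylene with a single thiol molecule, the second half of the insertion into the S-H bond, computed in the gas phase.

H1 is the single change between the two sides: on the left-hand side of the 4-fluorophenyl member and of the isobutyl member it is bonded to S1, on the right-hand side to Si6. Each left-hand side is one molecule in which S1 is bonded to three atoms, H1, Si6 and a carbon, and bears a formal positive charge, while Si6 bears a formal negative charge and two hydrogens. Each right-hand side is one neutral molecule in which S1 is bonded to two atoms and Si6 bears three hydrogens. The right-hand side has the Si6-H1 bond, which the left-hand side lacks, and the S1-H1 bond is gone. The one group changed between the members is the 4-fluorophenyl group in the one and the isobutyl group in the other. On both sides it stands on neither S1 nor Si6: it is attached to the carbon next to S1, which also bears two methyl groups. The atom through which it is attached lies two bonds from S1 and three from Si6. The 4-fluorophenyl group is attached through a ring carbon, with fluorine on the ring carbon opposite; the isobutyl group is attached through a methylene carbon.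

The four numbers rest on the structures optimised at B3LYP-D3(BJ)/def2-SVP, on which the harmonic frequencies are computed at the same level; neither the level nor the medium changes: each number is a reaction energy at B3LYP-D3(BJ)/def2-SVP in the gas phase; one definition serves both members: right-hand side less left-hand side, taken between the reactant and the product, each at its lowest located minimum; reaction energies are ranked with their signs, the more negative being the lower, and not ranked at 1.0 kcal/mol or less apart; the conditions behind a free energy are an ideal gas at 1 atm for each molecule, and 298.15 K.

In electronic energy the reaction energy of the 4-fluorophenyl member is -42.6 kcal/mol and that of the isobutyl member -40.9 kcal/mol: a difference of 1.7 kcal/mol, and the 4-fluorophenyl member lies lower.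

The reaction energies in free energy are -41.0 kcal/mol (the 4-fluorophenyl member) and -40.4 kcal/mol (the isobutyl member): too close to call, the difference being 0.6 kcal/mol.

The isobutyl member's reaction energy less the 4-fluorophenyl member's equals the energy of an exchange on paper, in which the isobutyl member's reaction runs forwards and the 4-fluorophenyl member's backwards.

Between electronic energy and free energy the shifts in reaction energy are +1.6 kcal/mol for the 4-fluorophenyl member, +0.5 kcal/mol for the isobutyl member; that takes the difference from +1.7 kcal/mol to +0.6 kcal/mol: a change of 1.1 kcal/mol.

The count for this class covers 123 pairs built from 117 reactions: the median sizes are 1.2 kcal/mol for the shift of a reaction energy and 0.6 kcal/mol for the change of a difference; in eight pairs out of ten the change stays at 1.3 kcal/mol or less; of 60 pairs with a lower member in electronic energy, that member is still the lower in free energy in 30, the other one in none, and the call is too close in 30; the pairs counted for the class include this pair.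

Given a further pair from this class, the difference in electronic energy serves as the estimate in free energy, to within 1.3 kcal/mol eight times out of ten; the lower member stays the lower in 30 of 60 pairs that can be ranked; single reaction energies are shifted at least twice as much, 1.2 kcal/mol against 0.6 kcal/mol in the median; the counts compare one setting with the other and give no verdict on the harmonic treatment.

This pair's own difference changes by 1.1 kcal/mol between the two settings, within the rule's 1.3 kcal/mol; and a ranking is possible in electronic energy (the 4-fluorophenyl member lower) but not in free energy.

How often such an estimate holds was counted on some computed cases of the class; for further cases it may hold less often.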